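Start with the ring of five reacting atoms at the saddle point of this step: `CC[N:1]=[N+:4]=[N-:5].C[C:2](C1CCC1)=[CH2:3]>>CC[N:1]1[N:4]=[N:5][C@@:2](C)(C2CCC2)[CH2:3]1`. You can name its members from the drawing: N1, N4 and N5 of the azide, C2 and C3 of the alkene. The step drawn here, read from left to right, is a 1,3-dipolar cycloaddition of an azide to an alkene. What can you read off the structures? N1 carries the ethyl group, N4 has the formal positive charge and N5 the formal negative one. C2 carries a methyl group and a cyclobutyl group, and C3 is the methylene end. Two bonds form: N1-C3 and N5-C2. C3-C2 drops to a single bond. N1-N4 drops to a single bond as well.

Where does the geometry come from? The saddle point and the minima on both sides were optimised at B3LYP-D3(BJ)/def2-SVP, and every other level here is a single point on those geometries. The level is B3LYP-D3(BJ)/def2-SVP in the gas phase, the energies are given in electronic energy and a barrier is counted from the separated molecules, unless something else is named. Now you have three open questions. How far does the barrier differ when you change the level? How high is it at each level? And what does the reaction energy come to at each one?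

Take the shifts one at a time, and begin with the level whose name opens with the same functional. Going from B3LYP-D3(BJ)/def2-SVP to B3LYP/6-31G(d)//B3LYP-D3(BJ)/def2-SVP, in electronic energy in the gas phase, raises the barrier, counted from the separated molecules, by 7.1 kcal/mol (this shift includes the effect of dropping the dispersion correction). Now the name of the functional changes and the basis set stays. Going from B3LYP-D3(BJ)/def2-SVP to PBE0-D3(BJ)/def2-SVP//B3LYP-D3(BJ)/def2-SVP, in electronic energy in the gas phase, moves the barrier, counted from the separated molecules, by 0.0 kcal/mol: the two values count as about the same. Then keep that second functional and turn to the other basis set. Going from B3LYP-D3(BJ)/def2-SVP to PBE0-D3(BJ)/def2-TZVP//B3LYP-D3(BJ)/def2-SVP, in electronic energy in the gas phase, raises the barrier, counted from the separated molecules, by 3.8 kcal/mol.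

What are the barriers themselves? Here they are, starting from the level of the geometry and keeping the order you have just walked through. The barrier in electronic energy above the separated molecules in the gas phase, always with the saddle point and the minima on both sides as optimised at B3LYP-D3(BJ)/def2-SVP, comes to 14.6 kcal/mol at B3LYP-D3(BJ)/def2-SVP, 21.7 kcal/mol at B3LYP/6-31G(d), 14.6 kcal/mol at PBE0-D3(BJ)/def2-SVP and 18.4 kcal/mol at PBE0-D3(BJ)/def2-TZVP.

Now the reaction energies, in the same order of levels. You begin with a reaction energy that comes to -30.2 kcal/mol between the separate, relaxed molecules of the two sides, in electronic energy at B3LYP-D3(BJ)/def2-SVP in the gas phase. Next comes a reaction energy that comes to -23.6 kcal/mol between the separate, relaxed molecules of the two sides, in electronic energy at B3LYP/6-31G(d)//B3LYP-D3(BJ)/def2-SVP in the gas phase. Then you meet a reaction energy that comes to -37.9 kcal/mol between the separate, relaxed molecules of the two sides, in electronic energy at PBE0-D3(BJ)/def2-SVP//B3LYP-D3(BJ)/def2-SVP in the gas phase. The fourth value is a reaction energy that comes to -31.8 kcal/mol between the separate, relaxed molecules of the two sides, in electronic energy at PBE0-D3(BJ)/def2-TZVP//B3LYP-D3(BJ)/def2-SVP in the gas phase.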